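`C[C-:5]([N+:6](c1ccoc1)=[CH2:10])[CH:3]=[C:8](C)[CH3:7]`

A furan ring sits on N6, a methyl group sits on C5, and a further methyl group sits on C8 beside C7, in the step drawn as `C[C-:5]([N+:6](c1ccoc1)=[CH2:10])[CH:3]=[C:8](C)[CH3:7]>>C/[C:5]([N:6](c1ccoc1)[CH3:10])=[CH:3]/[C:8](C)=[CH2:7]`. As drawn, from left to right, this step is a [1,6] shift of hydrogen from a methyl group, cis to the dipole on the far carbon of the vinyl group, to the methylene end of a vinyl azomethine ylide, giving an N-methyl-1-aminodiene. The reactant, `[CH2:10]=[N+:6](c1ccoc1)[C-:5](C)[CH:3]=[C:8](C)[CH3:7]`, is neutral overall and carries two formal charges: N6 bears the positive one and C5 the negative one. N6 is double-bonded to C10, a methylene carbon with two hydrogens, and singly bonded to C5 and to the furan ring. C5 is joined to C3, and C3, which bears one hydrogen, is double-bonded to C8. C7, a methyl carbon on C8, carries H7 among its three hydrogens. The product, `[CH2:7]=[C:8](C)/[CH:3]=[C:5](/C)[N:6]([CH3:10])c1ccoc1`, bears no formal charge and is a diene whose carbon chain runs C5, C3, C8, C7, with the amino nitrogen N6 on C5. H7-C10 is the new bond and H7-C7 is the one that is gone: H7 passes from C7 to C10. C10 is a methyl group on N6 in the product, and C7 is a methylene end on C8. C3-C5 rises to a double bond and C7-C8 rises to a double bond. C8-C3 drops to a single bond and N6-C10 drops to a single bond. By reaction energy is meant the difference between the reactant and the product, each at its lowest located minimum; one set of geometries, optimised at B3LYP-D3(BJ)/def2-SVP, serves both levels; the comparison is of electronic energies in the gas phase. This step's reaction energy is -25.5 kcal/mol at B3LYP-D3(BJ)/def2-SVP and -30.1 kcal/mol at ωB97M-V/def2-TZVP, a shift of -4.6 kcal/mol. For this class (127 counted steps), the median shift is -4.5 kcal/mol, with eight of ten between -5.7 kcal/mol and -3.3 kcal/mol; this step is among those counted and lies inside that span. Given a further step of the class, its reaction energy at B3LYP-D3(BJ)/def2-SVP less 4.5 kcal/mol stands for the one at ωB97M-V/def2-TZVP, allowing 1.2 kcal/mol, as far as that span reaches from the median; what the margin covers is the shift's spread among the counted steps, not the error of either level. Worked on this step, -25.5 kcal/mol less 4.5 kcal/mol makes -30.0 kcal/mol; the calculation at ωB97M-V/def2-TZVP has -30.1 kcal/mol, a gap of 0.1 kcal/mol, inside the margin; taken over unchanged, the value at B3LYP-D3(BJ)/def2-SVP would lie 4.6 kcal/mol from the one at ωB97M-V/def2-TZVP.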